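Every bond stays the same on both sides of this step, and every stereocentre keeps its hand. Here is the molecule with its atom labels: `CC[C@@H](c1nc2ccsc2c(=O)n1Cc1ccccc1)N(C(=O)c1ccc(C)cc1)[CH2:8][C@@H:2]1[O:4][CH2:5][CH2:7][NH:3][CH2:6]1`

At the far end lies a thiophene fused to a pyrimidinone, with a benzyl group on the ring nitrogen beside the carbonyl. The ring carbon between the pyrimidinone's nitrogens carries a stereocentre with an ethyl group and an amide nitrogen, and that nitrogen bears a para-methylbenzoyl group and C8. All of this rides along as cargo, hanging from the morpholine through C8.

What happens here is a morpholine ring leaving its chair.

The ring runs C2-C6-N3-C7-C5-O4 and closes from O4 back to C2. C2 is the ring's stereocentre, with O4 and C6 as ring neighbours and C8 as its outward branch. N3 is a secondary amine, bonded to C6 and C7 and carrying H3. C5, C6 and C7 are plain methylene carbons.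

A neural network potential named OrbMol v2 yielded both geometries and energies.

The drawing leaves several things open. Where do C8 and H3 point at the start? What shape does the ring move to? How deep is the pucker along the way? Does N3 change its shape as the ring moves? What does the move cost?

In the chair, C8 on C2 is equatorial and H3 on N3 is axial. The ring sets out as a chair and ends as a twist-boat. The total pucker of the ring is 0.54 Å in the chair, 0.52 Å at the transition state and 0.73 Å in the twist-boat.

The potential mimics ωB97M-V in def2-TZVPD.

The sum of the three bond angles at N3 reads 329° in the transition structure, against about 330° in the chair and about 330° in the twist-boat.

The scale is gas-phase electronic energy, from the first minimum.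

The step begins with a climb of 8.2 kcal/mol to the saddle point.

The barrier comes from a single starting conformer.

The far side of the saddle holds a return barrier of 4.4 kcal/mol. Counted from the start, the final form is 3.8 kcal/mol higher.

This is the first leg of a ring inversion; the way on to the other chair was not computed.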